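`Fc1cc(F)cc([C:9]2=[CH:4][C@@H:2]3O[C@H:1]2[CH:3]=[CH:5]3)c1`

The difluorophenyl group sits on C9, and C9 is double-bonded to C4, which carries a hydrogen. C9 is also joined to C1, and C4 to C2. C1 and C2 are the two bridgehead carbons: each bears the bridging oxygen and a hydrogen. C1 is bonded to C3 and C2 to C5, and C3 and C5 share the second ring double bond. Here is the step as drawn: `Fc1cc(F)cc([C:9]2=[CH:4][C@@H:2]3O[C@H:1]2[CH:3]=[CH:5]3)c1>>Fc1cc(F)cc([C:9]#[CH:4])c1.o1[cH:2][cH:5][cH:3][cH:1]1`. As drawn, from left to right, this step is a retro-Diels-Alder loss of an alkyne from a 7-oxanorbornadiene to a furan. To get from left to right, C2-C4 and C1-C9 break, which sets free the furan ring and the alkyne.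

The forecaster pictured one event with no intermediate, and it expected a single transition state. The forecaster reasoned that the oxygen bridge and the freed furan ring should make the step easier. It reasoned that two stretched sigma bonds should make the step harder, and that the triple bond should gain little from the aryl ring. The forecaster argued that the aryl group on C9 could delocalize charge or radical character on a stretching bond, so C1-C9 should lengthen ahead of C2-C4. The transition state should sit midway, with the bonds stretched and the triple bond and furan only partly developed.

Now for the calculation, and two conventions come with it. Barriers are counted from the minimum at the reactant end of the path; unless something else is named they are given in electronic energy, in the gas phase, at B3LYP-D3(BJ)/def2-SVP. Charges are IAO charges and bond orders are Wiberg bond orders in the IAO basis. The atoms to watch are C1, C9, C2 and C4. 4% into the stretch of the path in which the bonds change, the electronic energy at B3LYP-D3(BJ)/def2-SVP in the gas phase stands at 10.2 kcal/mol above the minimum at the reactant end of the path; C2-C4 is 1.58 Å long (bond order 0.94), C1-C9 is 1.72 Å long (0.85).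

Where does the transition state lie? The transition state lies at 54% of the stretch of the path in which the bonds change. The blind forecast that the transition state would be central holds: judged by how far the bond changes have come, the transition state is central. How high does the path climb to reach it? The calculation finds a barrier of 35.0 kcal/mol in electronic energy above the minimum at the reactant end of the path at B3LYP-D3(BJ)/def2-SVP in the gas phase. Beside it stands a barrier of 41.5 kcal/mol in electronic energy above the minimum at the reactant end of the path at ωB97M-V/def2-TZVP//B3LYP-D3(BJ)/def2-SVP in the gas phase. The blind forecast of 29.0 kcal/mol for the barrier in electronic energy above the minimum at the reactant end of the path at B3LYP-D3(BJ)/def2-SVP in the gas phase was 6.0 kcal/mol too low.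

Do C1-C9 and C2-C4 change together or one after the other? The blind forecast that C1-C9 would change before C2-C4 along the path holds: along the path C1-C9 changes before C2-C4. Bond by bond, C1-C9 is half changed at 37% of the stretch of the path in which the bonds change, and C2-C4 is half changed at 56% of that stretch. At the transition state, C1-C9 is further along than C2-C4. As for the shape of the path, the blind forecast that the path would run in one stage holds: the path runs in one stage.

The closing look goes to C2-C4 and C1-C9. 99% into the stretch of the path in which the bonds change, the electronic energy at B3LYP-D3(BJ)/def2-SVP in the gas phase stands at 19.7 kcal/mol above the minimum at the reactant end of the path; C2-C4 is 2.52 Å long (bond order 0.07), C1-C9 is 2.77 Å long (0.04). The point at 99% of that stretch is not the path's end: its energy stands 12.7 kcal/mol above the minimum at the product end of the path. The calculation gives a reaction energy in electronic energy between the minima at the two ends of the path at B3LYP-D3(BJ)/def2-SVP in the gas phase that comes to 7.0 kcal/mol.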